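What could the forecaster see? It had the structures, the bonds that change, the level and the medium; it had no energy, no distance and no charge. Here is the drawn step: `COC[C@@H:1]([CH:9]=[CH2:2])[N+:7](C)(C)[O-:6]>>COC/[CH:1]=[CH:9]/[CH2:2][O:6][N:7](C)C`. As drawn, from left to right, this step is a [2,3]-Meisenheimer rearrangement of an allylic amine oxide.

Read the left side with care. C1 carries a hydrogen, a methoxymethyl group, the vinyl group made of C9 and C2, and the nitrogen N7. N7 bears two methyl groups and the oxygen O6, with a formal plus on nitrogen and a formal minus on oxygen. On the right, O6 stands between N7 and C2, the formal charges are gone, and C1 and C9 share a double bond, drawn trans. Comparing the two sides, C2-O6 forms and C1-N7 breaks, while C2-C9 drops to a single bond and C9-C1 rises to a double bond. What has to be known, then? How far these bonds have got at the saddle point, and what that point costs in energy.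

Before any number comes in, consider what somebody with the drawing alone would reason. The forecaster reasoned that O6 would reach over to C2 while C1-N7 let go, all in one cyclic transition state. It thought the charge separation of the reactant would vanish along the way, and it expected the step to release energy. The forecaster judged that the methyl groups and the methoxymethyl group would tune all this only mildly. It assumed that neither substituent was conjugating, so the barrier should lie near the intrinsic value for a rearrangement of this kind. From the release of energy the forecaster inferred an early transition state. It guessed a distance for each of C1-N7 and C2-O6 at that point.

Take the bond that must break. The optimised structures give a C1-N7 distance of 1.57 Å at the reactant end of the path and a C1-N7 distance of 2.15 Å at the transition state. The forecast of 2.10 Å for C1-N7 turned out 0.05 Å too short, which counts as a hit.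

And the bond that must form? The path ends with a C2-O6 distance of 1.42 Å at the product end of the path and passes through a C2-O6 distance of 2.24 Å at the transition state. For this distance, the forecast of 2.05 Å for C2-O6 turned out 0.19 Å too short.

A length alone leaves open how far a bond has come on its way, and that question takes a bond order. The bond orders are of Wiberg's kind, in the IAO basis and the charges are IAO charges, at B3LYP-D3(BJ)/def2-SVP. The saddle point carries a bond order of 0.28 for C2-O6 at the transition state and a bond order of 0.36 for C1-N7. Between the carbons stand a bond order of 1.36 for C9-C1 and a bond order of 1.59 for C2-C9. How far is that, measured against the whole change? C2-O6 stands at 27% of its change in bond order, and C1-N7 stands at 58% of its change in bond order. At the transition state, C2-O6 is less advanced than C1-N7. The two forming and breaking bonds have made 43% of their change in bond order on average at the transition state. On the place of the saddle point along the path, the blind forecast that the transition state would be early does not hold: this is a central transition state.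

What do the atoms carry on the way there? For the oxygen the pair is -0.71 e on O6 at the reactant end of the path and -0.47 e on O6 at the transition state. For the nitrogen it is 0.28 e on N7 at the reactant end of the path and 0.18 e on N7 at the transition state. The carbon that parts from nitrogen has -0.03 e on C1 at the reactant end of the path and -0.11 e on C1 at the transition state. The carbon that receives the oxygen has -0.25 e on C2 at the reactant end of the path and -0.20 e on C2 at the transition state.

That leaves the energy, and a sceptic wants the terms settled before any figure. Energies are given in electronic energy at ωB97X-D/def2-TZVP//B3LYP-D3(BJ)/def2-SVP in the gas phase and a barrier is counted from the minimum at the reactant end of the path, unless something else is named. How much does the whole step release? The two ends of the path stand apart by a reaction energy of -16.1 kcal/mol between the minima at the two ends of the path, in electronic energy at ωB97X-D/def2-TZVP//B3LYP-D3(BJ)/def2-SVP in the gas phase. Does a surrounding continuum matter for the height of the pass? At B3LYP-D3(BJ)/def2-SVP, in electronic energy, the SMD (solvation model based on density) continuum model of acetonitrile in place of the gas phase raises the barrier, counted from the reactant at its lowest located minimum, by 2.5 kcal/mol. A second case: at B3LYP-D3(BJ)/def2-SVP, in electronic energy, the SMD (solvation model based on density) continuum model of toluene in place of the gas phase moves the barrier, counted from the reactant at its lowest located minimum, by 0.9 kcal/mol: the two values count as about the same. How much hangs on the choice of method, and what is the height itself? The barrier in electronic energy above the minimum at the reactant end of the path in the gas phase, always with the saddle point and the minima on both sides as optimised at B3LYP-D3(BJ)/def2-SVP, comes to 4.6 kcal/mol at B3LYP-D3(BJ)/def2-SVP, 16.1 kcal/mol at ωB97M-V/def2-TZVP, 14.2 kcal/mol at ωB97X-D/6-311+G(d,p), 10.7 kcal/mol at ωB97X-D/def2-SVP and 14.1 kcal/mol at ωB97X-D/def2-TZVP. The blind forecast of 23.0 kcal/mol for the barrier in electronic energy above the minimum at the reactant end of the path at ωB97X-D/def2-TZVP//B3LYP-D3(BJ)/def2-SVP in the gas phase turned out 8.9 kcal/mol too high.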